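What sits at the atoms that react in `CO[C:9](=[O:4])[CH-:5][N+:1]#[C:8]c1ccccc1Cl>>CO[c:9]1[o:4][c:8](-c2ccccc2Cl)[n:1][cH:5]1`?

As drawn, from left to right, this step is a ring closure of a C-acyl nitrile ylide to an oxazole.

In the reactant, the negative formal charge stands on C5, which bears one hydrogen and is bonded to N1 and to C9. N1 carries the positive formal charge and is triple-bonded to C8. C8 bears a phenyl ring with a chlorine on the ring carbon next to the point of attachment. C9 is the carbonyl carbon of a methyl ester: it holds O4 by a double bond and bears the methoxy group.

Which bonds change? The atoms O4, C9, C5, N1 and C8 make up an open chain of five, and C8-O4 forms between its two ends. Written with localised bonds, C9-O4 drops to a single bond, C5-C9 rises to a double bond, and C8-N1 drops to a double bond.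

What is new in the product? The new ring of `CO[c:9]1[cH:5][n:1][c:8](-c2ccccc2Cl)[o:4]1` is a five-membered oxazole. Its oxygen, O4, is bonded to C8, which bears the chlorophenyl group, and to C9, which bears the methoxy group. C5 bears its hydrogen, and neither C5 nor N1 carries a formal charge.

In the steps of this class one molecule passes through the saddle point; either barrier is a height above the reactant at its lowest located minimum; energies, harmonic frequencies and geometries are from B3LYP-D3(BJ)/def2-SVP, the gas ideal, 1 atm, 298.15 K. Zero-point energy, thermal enthalpy and entropy all change on the way up; the first two changes, and minus the temperature times the third, make the electronic barrier a free energy of activation. This step's barrier: 7.2 kcal/mol in electronic energy, 8.2 kcal/mol in free energy; the correction is +1.0 kcal/mol. By itself the entropy term is +1.9 kcal/mol: on one molecule's way to the saddle point, translation and nearly all rotation stay as they were. Four in five of 54 counted steps of the class show a correction from 0.0 kcal/mol to +1.6 kcal/mol, median +0.9 kcal/mol; this step's correction lies inside that range. On a further step of the class add 0.9 kcal/mol to the electronic barrier and keep a margin of 0.9 kcal/mol: that held in at least four of five counted steps. Checked on this step itself: 8.1 kcal/mol from the rule, 8.2 kcal/mol from the calculation, a distance of 0.1 kcal/mol, inside the margin.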